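The forecaster pictured a cyclic array of six carbons the moment it saw this step: `F[C@H:2]([CH2:7][CH:6]=[CH2:8])[C:9](c1ccccc1)=[CH2:1]>>F/[CH:2]=[C:9](/c1ccccc1)[CH2:1][CH2:8][CH:6]=[CH2:7]`. As drawn, from left to right, this step is a Cope rearrangement.

Before you follow its reasoning, read the drawing yourself. Which bonds change? C7-C2 breaks and C8-C1 forms. C8-C6 drops to a single bond, and so does C9-C1. C6-C7 rises to a double bond, and so does C2-C9. Where are the substituents? The fluorine stands on C2, and the phenyl group stands on C9, the carbon that carries the methylene end C1. In the product those two groups stand on the two carbons of the C2-C9 double bond, and C6-C7 is a terminal alkene. The path in question is a boat: the six atoms C8, C6, C7, C2, C9 and C1 lie roughly as in the boat form of cyclohexane.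

Now back to the forecaster. It reasoned that a boat should cost more than a chair. The forecaster argued that the phenyl group on C9 would spread out the radical-like character of a central carbon and bring the barrier down. It also expected the phenyl group to draw the two allyl halves closer at the saddle point. The forecaster reasoned that the electronegative fluorine on C2 would weaken C7-C2 and stretch it. It expected the breaking bond to stand longer than the forming bond. What about the balance of the two ends? The forecaster judged that the conjugated product alkene would leave the step moderately downhill, and it reasoned that this should keep the transition state from lying late. It concluded that the transition state would be central. The forecaster weighed the cost of the boat against the help of both substituents; it guessed a barrier and a length for each of the two bonds.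

Now turn to the calculation. How are its energies counted? Energies are given in free energy (low modes after Grimme, 1 atm) at ωB97M-V/def2-TZVP//B3LYP-D3(BJ)/def2-SVP in the gas phase and a barrier is counted from the reactant at its lowest located minimum, unless something else is named. Start with the two ends of the step: the calculation gives a 1.6 kcal/mol reaction energy in free energy (low modes after Grimme, 1 atm) between the reactant and the product, each at its lowest located minimum at ωB97M-V/def2-TZVP//B3LYP-D3(BJ)/def2-SVP in the gas phase. What does the path look like between them? The path has a single stage. How high is the climb? At the top stands a barrier of 45.1 kcal/mol in free energy (low modes after Grimme, 1 atm) above the reactant at its lowest located minimum at ωB97M-V/def2-TZVP//B3LYP-D3(BJ)/def2-SVP in the gas phase. The blind forecast of 36.0 kcal/mol for the barrier in free energy (low modes after Grimme, 1 atm) above the reactant at its lowest located minimum at ωB97M-V/def2-TZVP//B3LYP-D3(BJ)/def2-SVP in the gas phase was 9.1 kcal/mol too low.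

Go to the geometry, and take the breaking bond. The path opens with a C7-C2 distance of 1.53 Å at the reactant end of the path, and the saddle point has a C7-C2 distance of 2.14 Å at the transition state. The forecast of 2.25 Å for C7-C2 was 0.11 Å too long, which counts as a hit. Now the forming bond. The path closes with a C8-C1 distance of 1.55 Å at the product end of the path, and the saddle point has a C8-C1 distance of 2.18 Å at the transition state. The forecast of 2.12 Å for C8-C1 was 0.06 Å too short, which counts as a hit. Set the two side by side, and C8-C1 at the transition state, 2.18 Å, is longer than C7-C2, 2.14 Å.

Lengths are one measure, and you need a second one for the look of the saddle point. Here is its definition: the bond orders are of Wiberg's kind, in the IAO basis and the charges are IAO charges, at B3LYP-D3(BJ)/def2-SVP. The optimised structure has a C8-C1 bond order of 0.42 at the transition state and a C7-C2 bond order of 0.43. Along the ring come a C8-C6 bond order of 1.47 and a C9-C1 bond order of 1.41. The other two ring bonds show a C6-C7 bond order of 1.45 and a C2-C9 bond order of 1.35. For the pair that forms and breaks, the calculation reports a synchronicity of 0.86 at the transition state. How far has each of them come? C8-C1 has made 43% of its change in bond order at the transition state, and C7-C2 has made 56% of its change in bond order. On average the two forming and breaking bonds stand at 50% of their change in bond order. The blind forecast that the transition state would be central holds: this is a central transition state.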